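Let us put the step on the board: `[H]/N=N/[C:7](=O)[CH2:4][CH2:3][CH:6]=C>>[CH2:4]=[CH2:3].[H]/N=N/[C:7](=O)[CH:6]=C`. The forecaster thought of a four-centre fragmentation on sight of these structures. It reasoned that the carbonyl carbon C7 would reach the alkene carbon C6 and that ethylene would leave from the middle of the chain.

We can read the drawn part for ourselves. C7 carries the carbonyl oxygen and the nitrogen of the diazene unit, C4 and C3 are the two methylene carbons, and C6 is the inner carbon of the vinyl end. C4-C7 and C3-C6 break, C7-C6 forms, and C4-C3 rises to a double bond as ethylene departs.

How hard should that be? The forecaster reasoned that a cyclic array of four carbons with no hydrogen moving would lack a favourable orbital phase relationship. It expected little help from the substituents. The groups on C7 could stabilise some acyl-radical character, and the forecaster mistook the vinyl group for a weak allylic stabiliser, though C6 is itself vinylic and breaking C3-C6 gives no allylic centre. The forecaster assumed that no polar pairing across the four centres would open an easier path. The barrier should be governed by the rupture of two carbon-carbon single bonds, with only a partly formed C7-C6 bond in compensation.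

The forecaster expected both breaking bonds to be stretched well beyond a normal single bond. C4-C7 should be slightly the longer of the two because the acyl fragment would carry radical-like character better. The forecaster judged that the transition state should sit near the middle of the path since the breaking bonds and the new bond would have come about equally far.

Now we turn to the calculation: what follows is electronic energy at ωB97M-V/def2-TZVP on geometries from B3LYP-D3(BJ)/def2-SVP in the gas phase wherever nothing else is named, with each barrier counted from the minimum at the reactant end of the path. For the climb to the saddle point, the barrier in electronic energy above the minimum at the reactant end of the path in the gas phase, always with the saddle point and the minima on both sides as optimised at B3LYP-D3(BJ)/def2-SVP, comes to 85.9 kcal/mol at B3LYP-D3(BJ)/def2-SVP, 90.3 kcal/mol at M06-2X/def2-TZVP and 92.1 kcal/mol at ωB97M-V/def2-TZVP. The blind forecast of 67.0 kcal/mol for the barrier in electronic energy above the minimum at the reactant end of the path at ωB97M-V/def2-TZVP//B3LYP-D3(BJ)/def2-SVP in the gas phase lies 25.1 kcal/mol under the calculated value. Between the two ends of the path we then have a 24.5 kcal/mol reaction energy in electronic energy between the minima at the two ends of the path at ωB97M-V/def2-TZVP//B3LYP-D3(BJ)/def2-SVP in the gas phase.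

On to the geometry. The calculation places the reacting atoms in a ring of four atoms at the transition state. We begin with the bond to the carbonyl carbon, where the optimised structures have a C4-C7 distance of 1.51 Å at the reactant end of the path and then a C4-C7 distance of 1.68 Å at the transition state. The forecast of 2.22 Å for C4-C7 is 0.54 Å longer than the calculated value. Now the other breaking bond, which comes with a C3-C6 distance of 1.50 Å at the reactant end of the path and then a C3-C6 distance of 2.08 Å at the transition state. The forecast of 2.12 Å for C3-C6 is 0.04 Å longer than the calculated value and counts as a hit. Set side by side on the board, C3-C6 at the transition state, 2.08 Å, is longer than C4-C7, 1.68 Å. The new bond stands at a C7-C6 distance of 1.67 Å at the transition state and ends with a C7-C6 distance of 1.48 Å at the product end of the path.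

Let us look at the electrons next. Bond orders are Wiberg bond orders in the IAO basis and charges are IAO charges, at B3LYP-D3(BJ)/def2-SVP. At the saddle of the path we read a bond order of 0.73 for C7-C6 at the transition state, a bond order of 0.71 for C4-C7 and a bond order of 0.35 for C3-C6. The departing ethylene unit has a bond order of 1.19 for C4-C3. On the charges, the carbonyl carbon appears as C7 with a charge of 0.47 e at the reactant end of the path and then C7 with a charge of 0.38 e at the transition state. The methylene carbon next to the vinyl end appears as C3 with a charge of -0.23 e at the reactant end of the path and then C3 with a charge of -0.13 e at the transition state.

What remains is the shape of the whole event. Along the path the bonds change in one stage. Along the path C3-C6 changes before C4-C7, and along the path C4-C7 lags behind C7-C6. Bond by bond, C7-C6 has covered 71% of the way to its product bond order at the transition state. For the bond to the carbonyl carbon, C4-C7 has covered 27% of the way to its product bond order. C3-C6 has covered 66% of the way to its product bond order. The breaking bonds and the new bond have thus advanced less evenly than the forecaster guessed, with C4-C7 behind the others. Across the set, the three forming and breaking bonds have made 54% of their change in bond order on average. The blind forecast that the transition state would be central holds: the transition state is central.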